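What happens to the bonds in the step `FC(F)(F)[C:3]#[N+:7][S-:6].COC(=O)[C:1]#[C:4]C(F)(F)F>>COC(=O)[c:1]1[s:6][n:7][c:3](C(F)(F)F)[c:4]1C(F)(F)F`, and how high is its barrier? Two bonds have to be made and none has to be broken: C3-C4 forms and S6-C1 forms, in the same step. The triple bond drawn at C3-N7 becomes a ring bond of the product, and the triple bond drawn at C4-C1 becomes one as well.

The reactant `FC(F)(F)[C:3]#[N+:7][S-:6]` is a nitrile sulfide. C3 carries a trifluoromethyl group and is triply bonded to N7; N7 bears a formal positive charge and is bonded to S6, which bears a formal negative charge. C3 and S6 are the two ends of this three-atom chain, and these ends are the atoms that take up the new bonds. The reactant `COC(=O)[C:1]#[C:4]C(F)(F)F` is an alkyne whose two carbons differ: C1 carries the methyl ester group and C4 carries a trifluoromethyl group. S6 goes to C1 and C3 goes to C4. N7 takes up no new partner and stays between S6 and C3. The drawn reaction therefore fixes one orientation of the alkyne: the sulfur end meets the ester-bearing carbon, and the carbon end meets the carbon with the trifluoromethyl group.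

The product `COC(=O)[c:1]1[s:6][n:7][c:3](C(F)(F)F)[c:4]1C(F)(F)F` is an isothiazole, a five-membered ring of one sulfur, one nitrogen and three carbons. Reading round it from sulfur, S6 is bonded to N7, N7 to C3, C3 to C4, C4 to C1, and C1 back to S6. The ester group therefore stands on the ring carbon bonded to sulfur, and the two trifluoromethyl groups stand on the neighbouring ring carbons C3 and C4. No atom leaves and no hydrogen moves: every atom of both reactants is present in the product.

No structure was relaxed in a solvent: each number there rests on single points at the gas-phase geometries and is set against the gas phase; energies are electronic, at B3LYP-D3(BJ)/def2-SVP, the barrier counted from the complex of the two partners; 0.5 kcal/mol or less counts as about the same. For the step as drawn, the calculation finds a barrier of 6.3 kcal/mol in the gas phase. In acetonitrile the conductor-like model raises the barrier by 0.8 kcal/mol and SMD raises it by 1.3 kcal/mol. In toluene the conductor-like model raises the barrier by 0.4 kcal/mol and SMD raises it by 1.1 kcal/mol: the first counts as about the same as in the gas phase. Acetonitrile and toluene leave the barrier about where the other does, 0.4 kcal/mol apart, both in the conductor-like model. Charges are IAO charges. The labelled atoms are C3, N7 and S6 of the nitrile sulfide and C1 and C4 of the alkyne, and the bonds that change at them are C3-C4 and S6-C1, which form, and C3-N7 and C4-C1, which become ring bonds. Signs aside, the labelled atoms bear 0.30 e more charge at the transition state than at the reactant end of the path. Of every 100 steps computed alike whose labelled atoms bear over 0.10 e more charge, signs aside, at the transition state, acetonitrile in the conductor-like model lowers the barrier in 64, leaves it about the same in 21 and raises it in 15: this step is one of the 15 with the higher barrier; in SMD acetonitrile raises this step's barrier.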